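Let us begin with what the forecaster could see, and what not. On the board stand the structures, `CCOC(=O)[C:7]#[N+:5][O-:8].C[C:1]#[CH:9]>>CCOC(=O)[c:7]1[n:5][o:8][cH:9][c:1]1C`, along with the bonds that change, the level and the medium; every number of the calculation stays out of its sight. The step drawn here, read from left to right, is a 1,3-dipolar cycloaddition of a nitrile oxide to an alkyne. Partner A is `CCOC(=O)[C:7]#[N+:5][O-:8]`, which bears N5, C7 and O8, and partner B is `[CH:9]#[C:1]C`, which bears C1 and C9.

We read the drawing slowly. C7 carries the ester group and is triply bonded to N5, which bears O8. Partner B has a triple bond between C1 and C9, with the methyl group on C1 and a hydrogen on C9. Two bonds form, C7-C1 and O8-C9, so a ring of five atoms closes.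

Now the forecaster's reasoning. The forecaster reasoned that the ester group on C7 should pull electron density from the dipole and lower its empty orbital. It reasoned that the dipole would accept from the filled pi orbital of the alkyne. The forecaster pictured the accepting lobe as largest on C7 and the alkyne's density as largest on C9. It judged the pairing of C7 with C1 to be mismatched. The forecaster expected a further penalty from the methyl group next to the incoming ester. Both effects should raise the barrier of this path. The forecaster thought that the dipole carbon would be the stronger acceptor and the alkyne carbon the better donor, so C7-C1 should stay the shorter of the two forming bonds. The forecaster reasoned that the mismatch should bring the two lengths closer together. The forecaster expected an exothermic step with long forming bonds, and it concluded that the transition state should lie early.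

Let us open the calculation. The path runs in one stage. Turning to the carbon-carbon contact, the optimised structure has C7-C1 measuring 2.26 Å at the transition state, and the forecast of 2.20 Å for C7-C1 is 0.06 Å shorter than the calculated value and counts as a hit. We move across the ring to the oxygen, where the saddle point has O8-C9 measuring 2.35 Å. The forecast of 2.35 Å for O8-C9 is exactly the calculated value and counts as a hit. For scale, the path ends with C7-C1 measuring 1.44 Å at the product end of the path and O8-C9 measuring 1.35 Å.

Lengths give us one view of the saddle point, and the bonding gives another. The bond orders are of Wiberg's kind, in the IAO basis and the charges are IAO charges, at B3LYP-D3(BJ)/def2-SVP. The bond order of C7-C1 at the transition state, 0.26, is larger than that of O8-C9, 0.20. Inside the partners, the saddle point keeps a bond order of 1.48 for N5-O8 at the transition state, a bond order of 2.05 for C7-N5 and a bond order of 2.60 for C1-C9. C7-C1 stands at 22% of its change in bond order, and O8-C9 stands at 17% of its change in bond order. The two forming bonds have made 19% of their change in bond order on average, with a synchronicity of 0.88 at the transition state. The blind forecast that the transition state would be early holds: the saddle point is early.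

What about charge between the partners? Partner A has taken up 0.06 e of charge at the transition state, and partner B has given up 0.06 e of charge at the transition state. We look at O8 and C9, which carry a charge of -0.31 e on O8 at the reactant end of the path and a charge of -0.26 e on C9. The saddle point then has a charge of -0.26 e on O8 at the transition state and a charge of -0.19 e on C9.

Now the energies. The level is ωB97M-V/def2-TZVP//B3LYP-D3(BJ)/def2-SVP in the gas phase, the energies are given in electronic energy and a barrier is counted from the complex of the two partners, unless something else is named. We can split the cost of reaching the saddle point between the partners and their contact. The 18.8 kcal/mol of electronic energy to distort partner A, the 6.7 kcal/mol of electronic energy to distort partner B and the electronic interaction energy of -14.7 kcal/mol between them add up to the barrier of 10.8 kcal/mol in electronic energy above the separated molecules at B3LYP-D3(BJ)/def2-SVP in the gas phase. Across the whole step, the calculation has a reaction energy that comes to -82.4 kcal/mol between the minima at the two ends of the path, in electronic energy at ωB97M-V/def2-TZVP//B3LYP-D3(BJ)/def2-SVP in the gas phase. That leaves the climb itself, and for this step we write on the board an 18.9 kcal/mol barrier above the complex of the two partners, in electronic energy at ωB97M-V/def2-TZVP//B3LYP-D3(BJ)/def2-SVP in the gas phase. The blind forecast of 14.5 kcal/mol for the barrier in electronic energy above the complex of the two partners at ωB97M-V/def2-TZVP//B3LYP-D3(BJ)/def2-SVP in the gas phase lies 4.4 kcal/mol under the calculated value.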